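In `[H]/N=C(/C)N[C:2](=O)/[NH+:7]=[C-:3]/C>>[H]/N=C(/C)N[C:2](=O)/[C:3](C)=[N:7]/[H]` the bond to be made is C2-C3 and the bond to be broken is C2-N7. In this step, as in every member of its class, a carbon-carbon bond forms and a carbon-nitrogen bond breaks; the members are steps that start from one molecule, all from a public data set and recomputed here. The class takes in which changing bonds share an atom and leaves out all else in a structure; in size the members go up to 10 non-hydrogen atoms. The reactant is a single open chain, neutral overall, with opposite formal charges on two neighbouring atoms. C2 is a carbonyl carbon with three neighbours: its oxygen, N7, and a chain nitrogen that bears one hydrogen. That chain nitrogen is joined to a carbon carrying a methyl group and a double bond to an imine nitrogen, which bears one hydrogen of its own. N7 bears one hydrogen and a positive formal charge, and a double bond joins it to C3. C3 bears a negative formal charge and a methyl group, and has no further neighbour. C2 and C3 are linked only through N7, so the new bond joins two atoms that share one neighbour. At the saddle point the reacting atoms C2, C3 and N7 form a ring of three atoms. The product carries C2-C3 as its new bond: C2 now bears its oxygen, the chain nitrogen and C3, while N7 is bonded to C3 and its hydrogen alone, and neither N7 nor C3 carries a formal charge. Electronic energies in the gas phase, barriers from the minimum at the reactant end of the path; both levels on geometries from B3LYP-D3(BJ)/def2-SVP. This step's barrier is 30.7 kcal/mol at B3LYP/def2-SVP and 31.1 kcal/mol at B3LYP-D3(BJ)/def2-SVP: it moves by +0.4 kcal/mol. The class's own record, 155 steps computed alike: a median move of +0.3 kcal/mol, eight of ten from -0.3 kcal/mol to +0.8 kcal/mol: this step lies inside that span. In the median the class hardly moves, by +0.3 kcal/mol: what matters is the allowance; for a next step computed alike expect the barrier at B3LYP-D3(BJ)/def2-SVP within 0.6 kcal/mol of its barrier at B3LYP/def2-SVP plus the class's median: it held in eight of ten or more of these steps. Left as it stands, this step's 30.7 kcal/mol at B3LYP/def2-SVP lies 0.4 kcal/mol from its barrier at B3LYP-D3(BJ)/def2-SVP; with the median added the sum reads 31.0 kcal/mol and misses by 0.1 kcal/mol: within the allowance. This step belongs to the 155 steps counted.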